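The 2-furyl member is drawn as `CC(C)/[CH:7]=[S+:3]/[O-:9].C[C:2](c1ccco1)=[CH2:4]>>CC(C)[C@H:7]1[S:3][O:9][CH2:4][C@@:2]1(C)c1ccco1`, and the cyclopropyl member as `CC(C)/[CH:7]=[S+:3]/[O-:9].C[C:2](C1CC1)=[CH2:4]>>CC(C)[C@H:7]1[S:3][O:9][CH2:4][C@@:2]1(C)C1CC1`.

As drawn, from left to right, either reaction is a 1,3-dipolar cycloaddition of a sulfine (a thiocarbonyl oxide) to an alkene.

In the 2-furyl member and the cyclopropyl member alike, the sulfine is the same molecule: C7 carries an isopropyl group and one hydrogen and is double-bonded to S3, and S3 carries O9, with the positive formal charge on S3 and the negative one on O9. The partner in each is an alkene with the double bond C2-C4, where C4 is a methylene end and C2 carries a methyl group and the group that varies. Two bonds form, C7-C2 and O9-C4, and no drawn bond breaks. C7-S3 drops to a single bond, and C2-C4 drops to a single bond. The drawn products carry no formal charges. The changed group stands directly on C2, an atom that receives a new bond: the 2-furyl member has there a furan ring joined through the carbon next to its ring oxygen, and the cyclopropyl member a three-membered carbon ring. Each product is a five-membered ring of C7, S3, O9, C4 and C2, with the isopropyl group on C7 and the methyl group and the varied group on C2; C7 and C2 are drawn as stereocentres.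

Both members' barriers are counted from the separated molecules; the geometries come from B3LYP-D3(BJ)/def2-SVP for both levels; electronic energy and the gas phase hold for every barrier here; which barrier is the lower is said only for gaps over 1.0 kcal/mol.

At B3LYP/def2-SVP the barrier is 21.9 kcal/mol for the 2-furyl member and 24.0 kcal/mol for the cyclopropyl member: the 2-furyl member has the lower one, by 2.1 kcal/mol.

The barriers at B3LYP-D3(BJ)/def2-SVP are 8.7 kcal/mol for the 2-furyl member and 11.5 kcal/mol for the cyclopropyl member: the two lie 2.8 kcal/mol apart, and the 2-furyl member has the lower barrier.

The change from B3LYP/def2-SVP to B3LYP-D3(BJ)/def2-SVP moves the 2-furyl member's barrier by -13.2 kcal/mol and the cyclopropyl member's by -12.5 kcal/mol; the gap between the two, counted as the cyclopropyl member's barrier less the 2-furyl member's, changes from +2.1 kcal/mol to +2.8 kcal/mol, by 0.7 kcal/mol.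

Taking the counted pairs of the class together, 436 pairs of 356 reactions, the median size of a barrier's move is 10.2 kcal/mol, that of a gap's move 0.6 kcal/mol; 1.1 kcal/mol or less holds for eight of ten gaps; of the 280 pairs whose gap is called at B3LYP/def2-SVP, the order is kept at B3LYP-D3(BJ)/def2-SVP by 250, turned round by none and too close to call for 30; the count holds this pair too.

For a further pair of this class, the gap at B3LYP/def2-SVP carries over to B3LYP-D3(BJ)/def2-SVP as it is, within 1.1 kcal/mol in eight cases of ten; a single barrier is another matter: its median move, 10.2 kcal/mol, is at least twice the gap's, 0.6 kcal/mol; the 1.1 kcal/mol comes from the spread of the gaps' moves and holds nothing of the error of either level.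

Worked on this pair: a move of 0.7 kcal/mol, within the 1.1 kcal/mol that eight of ten keep; the 2-furyl member has the lower barrier at B3LYP/def2-SVP and at B3LYP-D3(BJ)/def2-SVP alike: the order holds.

How often such an estimate holds was counted on some computed cases of the class; for further cases it may hold less often.

Oxidised sulfur needs a larger basis than def2-SVP. B3LYP-D3(BJ)/def2-SVP puts the barriers too low: on the same geometries ωB97M-V/def2-TZVP gives 20.7 kcal/mol for the 2-furyl member and 23.3 kcal/mol for the cyclopropyl member.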